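Student: A forecaster looked only at the structures of this step, and then the calculation came in; how far off was the forecast, item by item?

Tutor: Let us go slowly, beginning with what the forecaster had. It could see the two structures and the bonds that change, and it knew the level and the medium. What it could not see was any number of the calculation. So begin with the drawing, as it did: `CC(=O)[CH:4]=[N+:2]=[N-:9].CCS[CH:8]=[CH2:5]>>CCS[C@@H:8]1[N:9]=[N:2][C@@H:4](C(C)=O)[CH2:5]1`. As drawn, from left to right, this step is a 1,3-dipolar cycloaddition of a diazo compound to an alkene. Partner A is `CC(=O)[CH:4]=[N+:2]=[N-:9]`, which bears N2, C4 and N9, and partner B is `[CH2:5]=[CH:8]SCC`, which bears C5 and C8.

Read the drawing atom by atom. In partner A, C4 carries the acetyl group and one hydrogen. N2 stands between C4 and N9, with a formal positive charge on N2 and a formal negative charge on N9. In partner B, C8 carries the ethylthio group, and C5 is the methylene end. Two bonds form, C4-C5 and N9-C8, and they close a five-membered ring of C4, C5, C8, N9 and N2. C4-N2 and C5-C8 each drop to a single bond.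

Now the forecaster's reasoning. It reasoned that the acetyl group on C4 would pull electron density out of the diazo group. It reasoned too that the ethylthio group on C8 would push density into the alkene. The forecaster expected the main interaction to run from the filled orbital of partner B, concentrated on C5, into the empty orbital of partner A, whose larger lobe it placed on C4, probably mistakenly, since in a diazo ketone that orbital is normally larger on the terminal nitrogen, N9. That pairing, the forecaster argued, should make C4-C5 the contact that develops furthest. It judged that C8 would be the less nucleophilic end and, from the same probably mistaken premise, that N9 would be the weaker electrophilic site, though that nitrogen is normally the electrophilic end. The forecaster expected N9-C8 to be considerably longer than C4-C5 at the transition state. The forecaster reasoned from this polar character to its figure for the barrier, and it assumed the functional would bind the complex somewhat. The forecaster concluded that the transition state would sit early because the ring-closing bonds would still be long and both partners only slightly distorted.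

Now to the calculation, and to geometry before energy. In the calculation, the path has a single stage, and its saddle point carries a single imaginary frequency of 479i cm-1.

Take the contact between the two carbons. The finished ring has C4-C5 at 1.53 Å at the product end of the path, and the optimised saddle point has C4-C5 at 2.16 Å at the transition state. The forecast of 2.20 Å for C4-C5 came out 0.04 Å too long, which counts as a hit.

The contact between nitrogen and carbon comes next. The ring closes with N9-C8 at 1.49 Å at the product end of the path, and the saddle point holds N9-C8 at 2.27 Å at the transition state. The forecast of 2.50 Å for N9-C8 came out 0.23 Å too long.

Both contacts can also be watched in the motion across the saddle. C4-C5 makes up 62% of the stretching of the two forming bonds in the imaginary mode, and N9-C8 makes up 38% of the stretching of the two forming bonds in the imaginary mode.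

Lengths are one measure of progress, and bond orders are another. Before we use them, note that the bond orders are of Wiberg's kind, in the IAO basis and the charges are IAO charges, at B3LYP-D3(BJ)/def2-SVP. The new bonds appear as C4-C5 with a bond order of 0.39 at the transition state and N9-C8 with a bond order of 0.32. The bonds of the old chains stand at this point as C4-N2 with a bond order of 1.22, C5-C8 with a bond order of 1.52 and N2-N9 with a bond order of 2.25. Put as progress, C4-C5 has made 39% of its change in bond order, and N9-C8 has made 32% of its change in bond order. On average the two forming bonds stand at 36% of their change in bond order. Turning to the look of the saddle point, the blind forecast that the transition state would be early holds: the transition state is early.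

The frontier orbitals of the two partners can be paired in two ways. The gap from the HOMO of partner A to the LUMO of partner B at B3LYP-D3(BJ)/def2-SVP, 6.9 eV, is larger than the gap from the HOMO of partner B to the LUMO of partner A at B3LYP-D3(BJ)/def2-SVP, 3.7 eV.

That leaves the energies. For all that comes now, here the level is M06-2X/def2-TZVP//B3LYP-D3(BJ)/def2-SVP in the gas phase, energies are told in electronic energy and a barrier is measured from the complex of the two partners, save where something else is named. Take the cost of bending the partners into their saddle-point shapes. The electronic distortion energy of partner A at B3LYP-D3(BJ)/def2-SVP in the gas phase, 24.3 kcal/mol, is larger than that of partner B, 8.1 kcal/mol. The ledger for the saddle point comes next, with the attraction between the bent partners entered beside those costs. The 24.3 kcal/mol of electronic energy to distort partner A, the 8.1 kcal/mol of electronic energy to distort partner B and the electronic interaction energy of -17.3 kcal/mol between them add up to the barrier of 15.1 kcal/mol in electronic energy above the separated molecules at B3LYP-D3(BJ)/def2-SVP in the gas phase.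

Across the whole step, the calculation has a reaction energy of -23.5 kcal/mol in electronic energy between the minima at the two ends of the path at M06-2X/def2-TZVP//B3LYP-D3(BJ)/def2-SVP in the gas phase. The climb that you asked about comes out as a barrier of 25.8 kcal/mol in electronic energy above the complex of the two partners at M06-2X/def2-TZVP//B3LYP-D3(BJ)/def2-SVP in the gas phase. The blind forecast of 17.0 kcal/mol for the barrier in electronic energy above the complex of the two partners at M06-2X/def2-TZVP//B3LYP-D3(BJ)/def2-SVP in the gas phase came out 8.8 kcal/mol too low.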